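`CO[C:3]1=[N:6][C@H:9](C2CCC2)[CH2:8]1>>CO[C:3](/[N:6]=[CH:9]/C1CCC1)=[CH2:8]`

`CO[C:3]1=[N:6][C@H:9](C2OCCO2)[CH2:8]1>>CO[C:3](/[N:6]=[CH:9]/C1OCCO1)=[CH2:8]`

As drawn, from left to right, either reaction is a four-electron ring opening of a 1-azetine.

The two structures differ in one place, the group on C9: a cyclobutyl group in the cyclobutyl member, a 1,3-dioxolan-2-yl group in the 1,3-dioxolan-2-yl member. The cyclobutyl group is a saturated ring of four carbon atoms. The 1,3-dioxolan-2-yl group is a saturated ring of five atoms, three carbons and two oxygens, bound through the carbon that stands between the two oxygens. All the rest of the drawing is common to both members. In each reactant the ring runs through C3, N6, C9 and C8, with a double bond between C3 and N6. C3 carries a methoxy group, C8 is a methylene carbon, and C9 bears one hydrogen besides the varied group. In both reactions C8-C9 breaks and the ring opens. C8-C3 rises to a double bond, N6-C9 rises to a double bond, and C3-N6 drops to a single bond. The varied group stands directly on C9, an atom that loses a bond. Each product is an open chain running C8, C3, N6, C9, with a terminal methylene at C8 and the methoxy group on C3.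

Every barrier below is an electronic energy in the gas phase; which barrier is the lower is said only for gaps over 1.0 kcal/mol; both members' barriers are counted from the reactant at its lowest located minimum; the energies at both levels rest on the geometries optimised at B3LYP-D3(BJ)/def2-SVP. The cyclobutyl member comes to a barrier of 35.4 kcal/mol at B3LYP-D3(BJ)/def2-SVP, the 1,3-dioxolan-2-yl member to one of 38.1 kcal/mol; the gap is 2.7 kcal/mol, and the lower barrier is the cyclobutyl member's. At B3LYP-D3(BJ)/def2-TZVP the barrier is 33.3 kcal/mol for the cyclobutyl member and 36.0 kcal/mol for the 1,3-dioxolan-2-yl member, a gap of 2.7 kcal/mol with the cyclobutyl member as the lower. Set against B3LYP-D3(BJ)/def2-SVP, B3LYP-D3(BJ)/def2-TZVP moves the cyclobutyl member's barrier by -2.1 kcal/mol and the 1,3-dioxolan-2-yl member's by -2.1 kcal/mol; the gap, the 1,3-dioxolan-2-yl member's barrier less the cyclobutyl member's, stays at +2.7 kcal/mol: unchanged to the tenth. With 399 pairs of 336 reactions of this class counted, the sizes of the moves have these medians: 1.3 kcal/mol for a barrier, 0.3 kcal/mol for a gap; for eight of ten gaps the move is 1.0 kcal/mol or less; where the gap is called at B3LYP-D3(BJ)/def2-SVP, in 266 pairs, the order holds at B3LYP-D3(BJ)/def2-TZVP in 243, turns in none and is too close to call in 23; this pair is one of those counted. For a further pair of this class, take the gap at B3LYP-D3(BJ)/def2-SVP as the estimate of the gap at B3LYP-D3(BJ)/def2-TZVP, usually to within 1.0 kcal/mol; against a gap's 0.3 kcal/mol, a barrier's own median move is 1.3 kcal/mol: twice as much or more; how true either level is lies outside these numbers. This pair's gap moves by 0.0 kcal/mol, within the allowance of 1.0 kcal/mol; the pair's order holds: the cyclobutyl member has the lower barrier at B3LYP-D3(BJ)/def2-SVP and at B3LYP-D3(BJ)/def2-TZVP.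

How often such an estimate holds was counted on some computed cases of the class; for further cases it may hold less often.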